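Two groups sit on the ring in this reaction, a methoxymethyl group and a phenyl group, and you can read both off the structures as drawn: `COC[C@@H:1]1[CH2:4][C:7](c2ccccc2)=[N:2]1>>COC/[CH:1]=[N:2]/[C:7](c1ccccc1)=[CH2:4]`. The step drawn here, read from left to right, is a four-electron ring opening of a 1-azetine. Where does each group stand? The methoxymethyl group hangs on C1, the ring carbon that also bears one hydrogen and is drawn as a stereocentre. Trace that side chain outward and you meet a methylene, an ether oxygen and a methyl group. The phenyl group stands on C7, the carbon of the carbon-nitrogen double bond. C4 joins C1 and C7 on one side of the ring; it is a bare methylene with two hydrogens and no substituent. And N2? It carries no hydrogen and no group, and its two neighbours are C7 and C1. So the ring has four atoms, C1, C4, C7 and N2, and you walk round it along four bonds: C4-C1, C4-C7, C7-N2 and N2-C1. All four of these bonds change here. Which one breaks? C4-C1 breaks, the single bond across the ring from C7-N2. No bond forms between atoms that were apart. What takes the place of the broken bond? N2-C1 rises to a double bond, C4-C7 rises to a double bond, and C7-N2 drops to a single bond. The ring is gone, and you have an open chain running C1, N2, C7, C4, with a terminal methylene at C4 and the phenyl group still on C7. C1 bears its hydrogen and the methoxymethyl group, with no stereocentre left there, and that group and C7 are drawn trans across N2-C1.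

On geometries from B3LYP-D3(BJ)/def2-SVP throughout: electronic energies in the gas phase, with barriers from the reactant at its lowest located minimum. -2.2 kcal/mol: by so much this step's barrier moves from B3LYP-D3(BJ)/def2-SVP, 33.6 kcal/mol, to B3LYP-D3(BJ)/def2-TZVP, 31.4 kcal/mol. Among the 328 steps of its class computed alike the median move is -1.3 kcal/mol; between -1.7 kcal/mol and -0.7 kcal/mol lie eight of ten: this step lies under the lower end of that span. What to allow for on a next step of this class computed alike: 0.6 kcal/mol around the barrier at B3LYP-D3(BJ)/def2-SVP with the class's median added, as in eight of ten or more of these steps. This step's own sum, 32.3 kcal/mol, misses its barrier at B3LYP-D3(BJ)/def2-TZVP by 0.9 kcal/mol: more than the allowance.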